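`C1CCC([C:7]([O:8][CH2:2][CH:3]=[CH2:5])=[CH2:4])C1`

Six atoms make up the ring where the bonds change, and going round it I read C4, C7, O8, C2, C3, C5. At the saddle point this ring is a boat.

The reactant is `C1CCC([C:7]([O:8][CH2:2][CH:3]=[CH2:5])=[CH2:4])C1`, an ether. O8 holds two carbons, C2 and C7. C2 is a methylene bonded to C3, and C3 bears one hydrogen and has a double bond to C5, a terminal methylene. C7 has a double bond to C4, a second terminal methylene, and it carries the one substituent in the molecule, a cyclopentyl group, attached through a ring carbon. That carbocycle has five carbons, all saturated. C2, C3, C4 and C5 bear hydrogens and no other group.

Now the reaction, all in the same step. The two terminal methylenes meet: C4-C5 forms, a new carbon-carbon bond. Across the ring, O8-C2 breaks. One bond forms and one breaks, and the other four ring bonds change order. C7-O8 rises to a double bond, and C2-C3 rises to a double bond. C4-C7 drops to a single bond, and C3-C5 drops to a single bond. Every edge of the ring is involved, and the ring opens into a chain.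

The product is `C1CCC([C:7](=[O:8])[CH2:4][CH2:5][CH:3]=[CH2:2])C1`, a ketone. O8 is now the carbonyl oxygen on C7. The cyclopentyl group stays on C7, its carbocycle untouched, so the carbonyl carbon stands between that group and C4. C4 and C5 are now two neighbouring methylenes in an open chain. C5 is attached to C3, and C2 is now the terminal methylene. The chain on the ketone therefore runs C4, C5, C3, C2: four carbons ending in a terminal alkene. Reactant and product are isomers.

As drawn, this reaction is a Claisen-type [3,3]-sigmatropic rearrangement of an allyl vinyl or allyl aryl ether, sulfide or amine; a card of that class is counted over 45 such reactions that we have computed ourselves, each with a path that joins its two ends; all of them are computed here along the path that passes through a boat-shaped saddle point, and start from an allyl vinyl ether with at most one group, at position 2. Energies are electronic energies at ωB97M-V/def2-TZVP//B3LYP-D3(BJ)/def2-SVP in the gas phase; a barrier counts from the minimum at the reactant end of the path. On the card the middle eight tenths of the barriers run from 26.7 kcal/mol to 35.8 kcal/mol, around a median of 33.2 kcal/mol. Tried on its own members, each left out in turn, the median of the others misses the calculated barrier by 2.0 kcal/mol on the mean; 62% of these estimates lie within two kcal/mol. Made without this reaction, the estimate is 33.1 kcal/mol. Computed for this reaction itself, the barrier is 36.3 kcal/mol. Against the card's middle eight tenths this barrier lies over the span's upper end. The estimate came out 3.2 kcal/mol too low, a miss larger than the card's mean error of 2.0 kcal/mol. At the saddle point, C4-C5: between 2.39 Å and 2.53 Å in eight of ten of the card's reactions, 2.40 Å by the card's estimate, 2.41 Å in the calculation; O8-C2: between 1.92 Å and 1.97 Å in eight of ten of the card's reactions, 1.94 Å by the card's estimate, 1.94 Å in the calculation. By how far its bonds have changed, this is a central transition state.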